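What barrier and what transition state does this step have, and how do they compare with a forecast made from the structures alone?

The forecaster could see the structures, the bonds that change, the level, the medium and what was asked, and it could see no number of the calculation. The step as drawn is `CC(C)(C)[S@:1](=[O:6])[S:5][CH2:3]c1cccc(F)c1>>CC(C)(C)[S:1][OH:6].Fc1cccc([CH:3]=[S:5])c1`.

As drawn, from left to right, this step is a syn elimination of a thiosulfinate over five centres, giving a thiocarbonyl compound and a sulfenic acid.

In the reactant, S1 carries the tert-butyl group and the oxygen O6, and it is bonded to S5. S5 is bonded to the benzylic carbon C3, which carries H3 and the ring with its meta fluorine. The H3-O6 bond forms, while the H3-C3 and S5-S1 bonds break. C3-S5 rises to a double bond and S1-O6 drops to a single bond. At the transition state the reacting atoms O6, S1, S5, C3 and H3 form a ring of five atoms.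

The forecaster pictured one cyclic motion in which O6 would reach back over the sulfur-sulfur linkage and pluck H3 from C3. The forecaster reasoned that nothing polar or ionic would need to form. It reasoned that the barrier would be set by the arrangement of the cycle and by the cost of breaking S5-S1 and H3-C3. The forecaster thought that S5-S1 would be long and weak and would stretch easily. It argued that the developing carbon-sulfur double bond should gain from conjugation with the aromatic ring. The meta fluorine should have a small effect. The tert-butyl group should leave the ring closure undisturbed. These features should lower the barrier relative to an unactivated elimination. The forecaster assumed that the hydrogen transfer would be roughly symmetric, with H3-C3 stretched and H3-O6 still long. It concluded that the transition state would be central.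

The level is ωB97M-V/def2-TZVP//B3LYP-D3(BJ)/def2-SVP in the gas phase, the energies are given in free energy (harmonic, 1 atm) and a barrier is counted from the reactant at its lowest located minimum, unless something else is named.

The height of the climb comes first. The calculation gives a barrier of 21.3 kcal/mol at ωB97M-V/def2-TZVP//B3LYP-D3(BJ)/def2-SVP in the gas phase, in free energy (harmonic, 1 atm), above the reactant at its lowest located minimum.

The blind forecast of 28.0 kcal/mol for the barrier in free energy (harmonic, 1 atm) above the reactant at its lowest located minimum at ωB97M-V/def2-TZVP//B3LYP-D3(BJ)/def2-SVP in the gas phase turned out 6.7 kcal/mol too high.

The step as a whole comes with a 4.6 kcal/mol reaction energy at ωB97M-V/def2-TZVP//B3LYP-D3(BJ)/def2-SVP in the gas phase, in free energy (harmonic, 1 atm), between the separate, relaxed molecules of the two sides.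

Next comes the geometry around the migrating hydrogen. The path opens with H3-C3 at 1.10 Å at the reactant end of the path, and the optimised saddle point has H3-C3 at 1.38 Å at the transition state.

The forecast of 1.35 Å for H3-C3 turned out 0.03 Å too short, which counts as a hit.

On the receiving side, the path closes with H3-O6 at 0.98 Å at the product end of the path, and the saddle point has H3-O6 at 1.22 Å at the transition state.

The forecast of 1.30 Å for H3-O6 turned out 0.08 Å too long, which counts as a hit.

The sulfur-sulfur linkage appears as S5-S1 at 2.24 Å at the reactant end of the path and S5-S1 at 2.54 Å at the transition state.

Lengths leave open how the electrons are shared, so the next questions concern bond orders and charges. By bond order is meant the Wiberg bond order in the IAO basis, by charge the IAO charge, at B3LYP-D3(BJ)/def2-SVP.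

Among the charges, the path has S1 with a charge of 0.90 e at the reactant end of the path and S1 with a charge of 0.66 e at the transition state. On the oxygen there is O6 with a charge of -0.80 e at the reactant end of the path and O6 with a charge of -0.65 e at the transition state. The migrating atom comes with H3 with a charge of 0.17 e at the reactant end of the path and H3 with a charge of 0.25 e at the transition state.

At the saddle point, the bonds to the hydrogen show an H3-O6 bond order of 0.46 and an H3-C3 bond order of 0.42. The bond order of H3-C3 at the transition state, 0.42, and that of S5-S1, 0.46, are about the same. The two remaining bonds of the ring stand at a C3-S5 bond order of 1.31 at the transition state and an S1-O6 bond order of 1.10.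

How far has each bond come at that point? H3-O6 stands at 53% of its change in bond order, and H3-C3 stands at 56% of its change in bond order. S5-S1 stands at 46% of its change in bond order. For the hydrogen itself, at the transition state, H3-C3 and H3-O6 are about equally far along, and along the path H3-C3 and H3-O6 change together. The three forming and breaking bonds have made 52% of their change in bond order on average at the transition state, with a synchronicity of 0.94 at the transition state. The path has a single stage.

That leaves the look of the transition state. The blind forecast that the transition state would be central holds: the transition state is central.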